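How far along its path does the saddle point of this step lie, and does that go with the rest of its class: `C[N:1]([C:5](c1cccc(Cl)c1)=[O:7])[SiH:3](C)C>>C/[N:1]=[C:5](\c1cccc(Cl)c1)[O:7][SiH:3](C)C`?

Begin with the bonds that have to change: Si3-O7 has to be made, and Si3-N1 has to be broken. The step drawn here, read from left to right, is a 1,3-shift of a silyl group from nitrogen to oxygen.

Let us go through the left-hand molecule slowly, atom by atom. It is an amide. C5 is the carbonyl carbon, joined to O7 by a double bond and to N1 by a single bond. O7 has C5 as its one neighbour. N1 carries three groups: C5, a methyl group and the dimethylsilyl group, whose silicon atom is Si3. Besides N1, Si3 bears one hydrogen and two methyl groups, so it has four neighbours. C5 also bears a benzene ring, a ring of six carbons. On that ring stands a chlorine atom, meta to the ring carbon that is joined to C5.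

Now the right-hand molecule. It holds the very same atoms, so the two sides are isomers. It is a silyl imidate: Si3 is joined to O7, O7 to C5 by a single bond, and C5 to N1 by a double bond. N1 now has two neighbours, C5 and its methyl group, while O7 has two, C5 and Si3.

Put the two sides next to each other and the account of the step is short. Si3 leaves N1 and goes to the far end of the chain N1, C5, O7. Si3-N1 breaks and Si3-O7 forms in the same step. N1-C5 rises to a double bond, and C5-O7 drops to a single bond. The groups on the reacting atoms come through as drawn: the methyl group on N1, the hydrogen and two methyl groups on Si3, and the chlorinated benzene ring on C5. Neither side carries a formal charge.

Counted from the minimum at the reactant end of the path, the energies are electronic, at B3LYP-D3(BJ)/def2-SVP in the gas phase; how far a bond has come is measured by the share made of its change in Wiberg bond order from end to end of the path. 14.4 kcal/mol up to the saddle point, +3.3 kcal/mol from end to end of the path. The saddle point has Si3-O7 at 1.99 Å (bond order 0.41) and Si3-N1 at 2.01 Å (bond order 0.47). The 75 steps of its class, computed alike, have a median of 50% for how far the two forming and breaking bonds have come at the saddle point, and eight of ten lie between 47% and 55%; here it is 47% on the mean: this step lies at the lower edge of that span, within a point of its end. Halved at the median of their reaction energies, +4.7 kcal/mol, these steps show a median of 48% at the saddle points of the less uphill half and of 51% in the other half: in this class the bonds have come less far at the saddle points of the less uphill steps; this step is of the less uphill half. Beside two other classes computed alike, from the most downhill on, each with its median reaction energy and the median of how far the bonds have come at its saddle points: a 1,3-dipolar cycloaddition of an azomethine imine to an alkene, 123 steps: -37.4 kcal/mol, 31%; a transfer of two hydrogens from formic acid to a carbonyl group, drawn as one step, 124 steps: -17.4 kcal/mol, 42%; this step's class, 75 steps: +4.7 kcal/mol, 50%. Within 5 points of the median of this step's class: there lie eight of ten or more of its steps, and so much a next step of the class has to allow for; less far the less uphill that next step is.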